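`C[C:6]1(C)[CH:5]=[CH:9][C:1](c2ccc(F)cc2)=[CH:2][S:7]1`

Look first at what the drawing gives you. The reactant is a six-membered ring, and S7 sits in it between C2 and C6. C6 carries two methyl groups, and the fluorophenyl group stands on C1, right next to C2. Here is the step on the board: `C[C:6]1(C)[CH:5]=[CH:9][C:1](c2ccc(F)cc2)=[CH:2][S:7]1>>C[C:6](C)=[CH:5]/[CH:9]=[C:1](/c1ccc(F)cc1)[CH:2]=[S:7]`.

The step drawn here, read from left to right, is a six-electron ring opening of a 2H-thiopyran, in which the bond from sulfur to the saturated ring carbon breaks, to an open-chain thiocarbonyl compound with a cis middle double bond.

What has to change in the drawing? S7-C6 breaks and S7-C2 rises to a double bond. C6-C5 and C9-C1 each rise to a double bond too, and C5-C9 and C1-C2 each drop to a single bond.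

So what would you expect from the structures alone? The forecaster reasoned that the thiocarbonyl group would be the decisive factor. The forecaster thought that a carbon-sulfur double bond would make a poor pi bond. The forecaster mistakenly credited the ring with cyclic conjugation, which the saturated C6 rules out, and judged that giving up a strong carbon-sulfur single bond and that supposed conjugation for this pi bond would be costly. The closed ring should then be clearly favoured, and the opening should run uphill. The forecaster reasoned that this balance would push the transition state late and the barrier up with it.

Now for numbers. The setting, unless another is named: electronic energy, ωB97M-V/def2-TZVP//B3LYP-D3(BJ)/def2-SVP, the gas phase, with a barrier measured from the reactant at its lowest located minimum.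

How high is the climb? The calculation arrives at a barrier of 32.1 kcal/mol at ωB97M-V/def2-TZVP//B3LYP-D3(BJ)/def2-SVP in the gas phase, in electronic energy, above the reactant at its lowest located minimum. The blind forecast of 28.0 kcal/mol for the barrier in electronic energy above the reactant at its lowest located minimum at ωB97M-V/def2-TZVP//B3LYP-D3(BJ)/def2-SVP in the gas phase proved 4.1 kcal/mol too low.

From where do you count, though? A second zero is on offer here. Start at the minimum at the reactant end of the path, and you get a barrier of 32.0 kcal/mol at ωB97M-V/def2-TZVP//B3LYP-D3(BJ)/def2-SVP in the gas phase, in electronic energy, above the minimum at the reactant end of the path.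

Next, keep the geometries and change the level. On the geometries optimised at B3LYP-D3(BJ)/def2-SVP, the saddle point's and those of the minima on both sides, the barrier in electronic energy above the reactant at its lowest located minimum in the gas phase comes to 23.9 kcal/mol at B3LYP-D3(BJ)/def2-SVP, 24.1 kcal/mol at B3LYP-D3(BJ)/def2-TZVP, 27.9 kcal/mol at PBE0-D3(BJ)/def2-SVP, 29.8 kcal/mol at ωB97X-D/def2-SVP and 32.1 kcal/mol at ωB97M-V/def2-TZVP.

Now compare each one with the level of the geometry itself. Going from B3LYP-D3(BJ)/def2-SVP to B3LYP-D3(BJ)/def2-TZVP//B3LYP-D3(BJ)/def2-SVP, in electronic energy in the gas phase, moves the barrier, counted from the reactant at its lowest located minimum, by 0.2 kcal/mol: the two values count as about the same. Turning to the other two functionals, going from B3LYP-D3(BJ)/def2-SVP to PBE0-D3(BJ)/def2-SVP//B3LYP-D3(BJ)/def2-SVP, in electronic energy in the gas phase, raises the barrier, counted from the reactant at its lowest located minimum, by 4.0 kcal/mol. In the same way, going from B3LYP-D3(BJ)/def2-SVP to ωB97X-D/def2-SVP//B3LYP-D3(BJ)/def2-SVP, in electronic energy in the gas phase, raises the barrier, counted from the reactant at its lowest located minimum, by 5.9 kcal/mol.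

And what does a surrounding continuum do to the barrier? At B3LYP-D3(BJ)/def2-SVP, in electronic energy, a conductor-like polarizable continuum model of acetonitrile in place of the gas phase moves the barrier, counted from the reactant at its lowest located minimum, by 0.6 kcal/mol: the two values count as about the same, and at B3LYP-D3(BJ)/def2-SVP, in electronic energy, the SMD (solvation model based on density) continuum model of acetonitrile in place of the gas phase moves the barrier, counted from the reactant at its lowest located minimum, by 0.5 kcal/mol: the two values count as about the same. For the second medium, at B3LYP-D3(BJ)/def2-SVP, in electronic energy, a conductor-like polarizable continuum model of toluene in place of the gas phase moves the barrier, counted from the reactant at its lowest located minimum, by 0.2 kcal/mol: the two values count as about the same, and at B3LYP-D3(BJ)/def2-SVP, in electronic energy, the SMD (solvation model based on density) continuum model of toluene in place of the gas phase moves the barrier, counted from the reactant at its lowest located minimum, by 0.3 kcal/mol: the two values count as about the same.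

Where does the step lead you in the end? The opening has a 19.4 kcal/mol reaction energy at ωB97M-V/def2-TZVP//B3LYP-D3(BJ)/def2-SVP in the gas phase, in electronic energy, between the reactant and the product, each at its lowest located minimum. The blind forecast of 10.0 kcal/mol for the reaction energy in electronic energy between the reactant and the product, each at its lowest located minimum at ωB97M-V/def2-TZVP//B3LYP-D3(BJ)/def2-SVP in the gas phase proved 9.4 kcal/mol too low. The path has a 25.5 kcal/mol reaction energy at ωB97M-V/def2-TZVP//B3LYP-D3(BJ)/def2-SVP in the gas phase, in electronic energy, between the minima at the two ends of the path. The path also shows a 19.5 kcal/mol reaction energy at B3LYP-D3(BJ)/def2-SVP in the gas phase, in electronic energy, between the minima at the two ends of the path.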